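On the board we have `O=[C:11]1C[NH:5]1.O=[c:3]1[nH][c:2]1=O>>O=[C:11]1C[NH:5][C:2](=O)N[C:3]1=O` and, beneath it, `[CH4:10].[NH2+]=[C-:13]/[N:8]=[N:6]/C(=O)O>>N/[C:13](=[N:8]/[NH:6]C(=O)O)[CH3:10]`. Which of the two has the higher barrier in electronic energy, the merging of two three-membered rings into one six-membered ring or the addition of methane to an open chain of carbon and nitrogen atoms, and is it still the same one once we arrive at the free energy?

We begin with the first reaction and read its left side. One partner is `O=[C:11]1C[NH:5]1`. It is a ring of three atoms. Its members are the carbonyl carbon C11, a methylene carbon, and the nitrogen N5, which carries one hydrogen. The other partner is `O=[c:3]1[nH][c:2]1=O`. Again we see a ring of three atoms. Its members are C3 and C2, each with a carbonyl oxygen of its own, and a nitrogen with one hydrogen that bridges them. In both partners, then, a ring nitrogen is bonded to a carbonyl carbon.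

Now we mark what changes. C3-C11 forms. N5-C2 forms. N5-C11 breaks, which opens the ring of the one partner, and C3-C2 breaks, which opens the ring of the other. The atoms C11, N5, C2 and C3 make up the ring of four atoms at the saddle point: each partner offers one of its ring bonds, and the ends are exchanged.

What we get is `O=[C:11]1C[NH:5][C:2](=O)N[C:3]1=O`. It is a six-membered ring. We go round it: C11 with its oxygen, the methylene carbon, N5 with its hydrogen, C2 with its oxygen, the other nitrogen with its hydrogen, C3 with its oxygen, and back to C11. New at the end are two carbonyl carbons joined directly, C11 and C3, and a carbonyl carbon, C2, held between two nitrogens. Gone are both three-membered rings. The three carbonyl groups, the methylene group and both nitrogen-hydrogen bonds pass through as drawn. We count the bonds to hydrogen on the left: two on the methylene carbon, one on N5, one on the other nitrogen, four altogether. Not one of them is among the four bonds that change.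

We turn to the second reaction. Here `[CH4:10]` is methane, the carbon C10 with four hydrogens, one of which is named H10. Its partner is `[NH2+]=[C-:13]/[N:8]=[N:6]/C(=O)O`, an open chain. At one end stands a nitrogen with two hydrogens, drawn with a positive formal charge and a double bond to C13. The carbon C13 is drawn with a negative formal charge and has two neighbours, the charged nitrogen and N8. Next, N8 is doubly bonded to N6, and N6 carries a carboxylic acid group with its hydroxyl hydrogen. The two formal charges cancel, and the molecule is neutral.

Again we mark what changes. C10-C13 forms. N6-H10 forms. C10-H10 breaks. Methane is taken apart into a methyl group and a hydrogen; the methyl group goes to C13 and H10 goes to N6, the two ends of the stretch C13, N8, N6. The product is `N/[C:13](=[N:8]/[NH:6]C(=O)O)[CH3:10]`. In it C13 bears the methyl carbon C10, an amino group and a drawn double bond to N8, while N6 bears the former H10 beside the carboxylic acid group and is singly bonded to N8. The formal charges of the starting chain are gone from the drawing. We count the bonds to hydrogen on the left here too: four in methane, two on the charged nitrogen, one in the hydroxyl group, seven altogether. Of these, C10-H10 breaks, and N6-H10 forms on the product side.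

Where are the two alike on the board, and where do they part? In each, two bonds form between the partners. The ring reaction pays with two ring bonds, carbon to nitrogen and carbon to carbon, and ends as a new ring. The methane reaction gives up one bond, a carbon-hydrogen bond, and ends as an open chain. The two rings carry carbonyl groups and no drawn charges; methane carries no functional group at all, and its partner starts with two drawn charges.

Reading both drawings for hydrogen and for the count of molecules, one or more of the bonds that form or break in the second reaction end at a hydrogen atom, in the first reaction none does; both start from two molecules and end as one.

The level is ωB97M-V/def2-TZVP on geometries from B3LYP-D3(BJ)/def2-SVP in the gas phase throughout; each barrier is counted from the separated molecules. Zero-point and thermal terms come from a frequency calculation at B3LYP-D3(BJ)/def2-SVP, at 298.15 K. The first reaction's barrier in kcal/mol: electronic energy 32.0; with zero-point energy 33.1; enthalpy 32.4; free energy (harmonic, 1 atm) 45.3; free energy (low modes after Grimme, 1 M) 43.5. From electronic energy to free energy, the second reaction's barrier in kcal/mol reads 33.1 (electronic energy), 32.3 (zero-point energy added), 31.2 (enthalpy), 41.8 (free energy, harmonic, 1 atm), 39.9 (free energy, low modes after Grimme, 1 M). Moving the standard state from 1 atm to 1 M lowers both free-energy barriers by 1.9 kcal/mol at 298.15 K (RT ln 24.46): in each reaction two molecules become one saddle point. What is left of the last step once the standard state is set aside, about +0.2 in the first reaction and about 0.0 kcal/mol in the second, is the low modes' treatment after Grimme.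

For our swap of ring bonds among C11, N5, C2 and C3, among the 346 reactions from two molecules with no hydrogen among the atoms whose bonds form or break, whose changing bonds close a ring of four, the zero-point step has a median of +1.3 and its first and last tenth at +0.5 and +2.3 kcal/mol: the first reaction's, +1.1 kcal/mol, lies between these two tenths. Where methane passes H10 from C10 to N6, -0.8 kcal/mol is the second reaction's zero-point step; the 138 reactions from two molecules, where a hydrogen goes from carbon to nitrogen, have a median of -0.6, with the first tenth at -1.5 and the last at +0.2 kcal/mol: it lies between the two tenths. Set the ring swap beside the methane addition, and in the calculation adding zero-point energy moves the second reaction's barrier by -0.8 and the first reaction's by +1.1 kcal/mol: the second reaction's step is the lower by 1.9 kcal/mol. Back to the bonds to hydrogen, four and seven by our count off the drawings: above 2,500 cm-1 the first reaction has four modes in the two separate molecules and four at the saddle point, the second seven and six; in both the first count equals the number of bonds to hydrogen atoms; in the second reaction one bond to hydrogen breaks, C10-H10, and one such mode is missing at the saddle point; in the first reaction none breaks and none is missing. Weighed out by the calculation, the modes above 2,500 cm-1 move the first reaction's barrier by -0.1 and the second's by -4.7 kcal/mol: the second reaction's part is the lower by 4.6 kcal/mol; all other modes together move the first's by +1.2 and the second's by +3.9 kcal/mol. Ring swap against methane addition, then: in this pair, as in 72 of 100 of its kind, the lower zero-point step is that of the reaction with a hydrogen among the atoms whose bonds form or break. The modes above 2,500 cm-1 are the stretches of the bonds to hydrogen; in the second reaction the one such bond that breaks has no stretch of that kind at the saddle point: it has become the motion over the barrier, which carries no zero-point energy: so the second reaction's barrier with zero-point energy falls. Now the question from the top of the board, ring swap or methane addition: in electronic energy the second reaction's barrier is the higher by 1.1 kcal/mol; in free energy (low modes after Grimme, 1 M) the first reaction's is, by 3.6 kcal/mol: the order has turned round.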